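At the reactant end of the path two separate molecules stand side by side: `C[C:4]#[N+:3][O-:2]`, whose terminal oxygen O2 carries the formal negative charge and whose nitrogen N3 carries the positive one, and `CC(=O)/[CH:7]=[CH:6]/C(F)(F)F`, an alkene with an acetyl group on C7 and a trifluoromethyl group on C6. The product, `CC(=O)[C@@H:7]1[O:2][N:3]=[C:4](C)[C@H:6]1C(F)(F)F`, is a ring of five atoms as drawn, in which O2, N3 and C4 of the one molecule are joined to C6 and C7 of the other. Reading the two ends against each other gives the list of changes. C4-C6 forms and O2-C7 forms. C4-N3 drops to a double bond, and C6-C7 drops to a single bond. The methyl group stays on C4, the acetyl group on C7 and the trifluoromethyl group on C6.

The drawn structures leave several things open. How high does the energy go between the two ends, and where on the way does the highest point lie? How long are the two new bonds at a given place on the path, and how much bonding do they hold there? Does the change take place in one go or in separate parts?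

Two conventions are needed to follow the path: by bond order is meant the Wiberg bond order in the IAO basis, and unless something else is named, an energy here is an electronic energy at B3LYP-D3(BJ)/def2-SVP in the gas phase, and a barrier is counted from the complex of the two partners.

The place to look on the way up is the pair of contacts that close the ring, from C4 to C6 and from O2 to C7. In the calculation, at 24% of the stretch of the path in which the bonds change the electronic energy at B3LYP-D3(BJ)/def2-SVP in the gas phase is 11.2 kcal/mol above the complex of the two partners, with C4-C6 at 2.31 Å (bond order 0.20), O2-C7 at 2.37 Å (0.15).

The next question is where the summit stands. According to the computed path, the transition state lies at 34% of the stretch of the path in which the bonds change, and judged by how far the bond changes have come, the transition state is early. There the reacting atoms form a ring of five atoms, with the acetyl carbonyl group s-cis to the reacting C6-C7 double bond. The height of this summit comes out as a barrier of 12.0 kcal/mol in electronic energy above the complex of the two partners at B3LYP-D3(BJ)/def2-SVP in the gas phase. A single-point energy on the same geometries yields a barrier of 15.0 kcal/mol in electronic energy above the complex of the two partners at ωB97M-V/def2-TZVP//B3LYP-D3(BJ)/def2-SVP in the gas phase.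

As to whether the change is divided into parts, the path has a single stage. For each new bond the calculation also marks a midpoint of its change: C4-C6 is half changed at 45% of the stretch of the path in which the bonds change, and O2-C7 is half changed at 58% of that stretch.

What remains is the product side of the summit, where the same two contacts are again the thing to inspect, now alongside the energy relative to the starting complex. On that side, at 74% of the stretch of the path in which the bonds change the electronic energy at B3LYP-D3(BJ)/def2-SVP in the gas phase is 8.5 kcal/mol below the complex of the two partners, with C4-C6 at 1.68 Å (bond order 0.85), O2-C7 at 1.92 Å (0.63).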